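`c1n[cH:1][n:2][n:7][cH:6]1.c1cncc([C:3]#[CH:9])c1`

The bonds C6-C3 and C1-C9 have to be made, and the bonds C6-N7 and N2-C1 have to be broken, in `c1n[cH:1][n:2][n:7][cH:6]1.c1cncc([C:3]#[CH:9])c1>>c1cncc(-[c:3]2[cH:6]cn[cH:1][cH:9]2)c1.[N:7]#[N:2]`.

As drawn, from left to right, this step is a Diels-Alder reaction of a triazine or pyridazine with an alkyne in which dinitrogen leaves in the same kinetic step. From the saddle point the path followed at this level leads down to the aromatic ring and dinitrogen and passes the bicyclic adduct's geometry without stopping at a minimum.

What is the ring on the left of the arrow? It has six members, three nitrogens and three carbons. N2 and N7 are neighbours, C1 stands between N2 and the third nitrogen, and C6 stands between N7 and the unlabelled carbon. C1 and C6 each carry one hydrogen.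

What does that ring meet? A pyridine ring carries an ethynyl group. C3 is the alkyne carbon bonded to that pyridine ring, and C9 is the end of the alkyne, with one hydrogen.

What leaves? With C6-N7 and N2-C1 broken, N7 and N2 are bonded only to each other, and N7-N2 is the triple bond of dinitrogen.

What remains? A second pyridine ring, made of C3, C6, the unlabelled carbon, the third nitrogen, C1 and C9. C3-C9 is now one of its ring bonds, and the triple bond of the alkyne is gone. The product is a bipyridine, its two pyridine rings joined at C3.

All energies are electronic energies in the gas phase; reaction energies are differences between the separate, relaxed molecules of the two sides; the geometries come from B3LYP-D3(BJ)/def2-SVP and stay the same at both levels. This step's reaction energy is -98.7 kcal/mol at B3LYP-D3(BJ)/def2-SVP and -101.1 kcal/mol at ωB97M-V/def2-TZVP: a shift of -2.4 kcal/mol. Within the class, over 156 counted steps, the median shift is -2.1 kcal/mol and eight of ten fall between -3.2 kcal/mol and -1.1 kcal/mol; among those counted, this step lies inside that span. With a further step of this class in hand, its reaction energy at B3LYP-D3(BJ)/def2-SVP less 2.1 kcal/mol stands for the one at ωB97M-V/def2-TZVP, usually to within 1.1 kcal/mol, as far as that span reaches from the median; the margin is on the shift between the two levels alone, not on how accurate either level is. Applied to this step, the rule turns -98.7 kcal/mol into -100.8 kcal/mol (less 2.1 kcal/mol); at ωB97M-V/def2-TZVP the calculation gives -101.1 kcal/mol; 0.3 kcal/mol apart, inside the margin.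

How often such an estimate holds was counted on some computed cases of the class; for further cases it may hold less often.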